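The groups come first. In `[CH2:7]=[CH:5][C:4](=[CH2:9])C`, C4 carries a methyl group, and C7 and C9 are bare methylene ends. In `CC/[CH:6]=[N:3]/C`, C6 carries an ethyl group and N3 carries a methyl group. The whole change reads `C[C:4]([CH:5]=[CH2:7])=[CH2:9].CC/[CH:6]=[N:3]/C>>CC[C@@H:6]1[CH2:7][CH:5]=[C:4](C)[CH2:9][N:3]1C`.

As drawn, from left to right, this step is a hetero-Diels-Alder reaction of a diene with a heterodienophile.

C7-C6 and C9-N3 are the new bonds. C5-C4 rises to a double bond. C7-C5, C4-C9 and C6-N3 each drop to a single bond. The product ring counts six atoms, with N3 among them.

How hard should this be? I start from the forecaster's reasoning. The forecaster reasoned that the imine had no electron-withdrawing group to lower its empty orbital. It thought the methyl on C4 would help a little. The forecaster judged a plain diene and a plain imine a poor match. It argued that the carbon-nitrogen double bond would be relatively strong to disrupt. The forecaster expected some repulsion from the nitrogen lone pair. It expected a barrier well above that of an ordinary all-carbon case.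

The energy balance came next. The forecaster reasoned that the step would release energy because two pi bonds would become two sigma bonds. It thought the new carbon-nitrogen single bond would be weaker than a carbon-carbon one. It reasoned that the imine pi bond would be stronger than an alkene pi bond. The forecaster concluded that the release would be smaller than in a carbon-only case.

Now I need a convention. Here the level is ωB97M-V/def2-TZVP//B3LYP-D3(BJ)/def2-SVP in the gas phase, energies are told in electronic energy and a barrier is measured from the separated molecules, save where something else is named.

The calculation places the saddle point behind a barrier of 26.4 kcal/mol at ωB97M-V/def2-TZVP//B3LYP-D3(BJ)/def2-SVP in the gas phase, in electronic energy, above the separated molecules.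

The blind forecast of 30.0 kcal/mol for the barrier in electronic energy above the separated molecules at ωB97M-V/def2-TZVP//B3LYP-D3(BJ)/def2-SVP in the gas phase came out 3.6 kcal/mol too high.

I move through the kinds of energy. With zero-point energy included, I get a barrier of 28.3 kcal/mol at ωB97M-V/def2-TZVP//B3LYP-D3(BJ)/def2-SVP in the gas phase, in electronic energy with zero-point energy, above the separated molecules. Enthalpy comes next, with a barrier of 27.5 kcal/mol at ωB97M-V/def2-TZVP//B3LYP-D3(BJ)/def2-SVP in the gas phase, in enthalpy, above the separated molecules.

Free energy is the next stop. Taken as the gap between the transition state and its reactants at a given temperature and standard state, it is the quantity that enters a rate expression.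

The harmonic treatment yields a barrier of 41.5 kcal/mol at ωB97M-V/def2-TZVP//B3LYP-D3(BJ)/def2-SVP in the gas phase, in free energy (harmonic, 1 atm), above the separated molecules. With low modes after Grimme, I read a barrier of 41.9 kcal/mol at ωB97M-V/def2-TZVP//B3LYP-D3(BJ)/def2-SVP in the gas phase, in free energy (low modes after Grimme, 1 atm), above the separated molecules. On the molar standard state, the harmonic value is a barrier of 39.6 kcal/mol at ωB97M-V/def2-TZVP//B3LYP-D3(BJ)/def2-SVP in the gas phase, in free energy (harmonic, 1 M), above the separated molecules. The Grimme treatment on that same state gives a barrier of 40.0 kcal/mol at ωB97M-V/def2-TZVP//B3LYP-D3(BJ)/def2-SVP in the gas phase, in free energy (low modes after Grimme, 1 M), above the separated molecules.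

Now the starting point. Counted from the complex, the climb comes out as a barrier of 26.7 kcal/mol at ωB97M-V/def2-TZVP//B3LYP-D3(BJ)/def2-SVP in the gas phase, in electronic energy, above the complex of the two partners. The harmonic free energy from that complex comes to a barrier of 32.5 kcal/mol at ωB97M-V/def2-TZVP//B3LYP-D3(BJ)/def2-SVP in the gas phase, in free energy (harmonic, 1 atm), above the complex of the two partners.

Next I set the two zeros side by side.

The barrier in electronic energy at B3LYP-D3(BJ)/def2-SVP in the gas phase counted from the complex of the two partners and that counted from the separated molecules lie 0.8 kcal/mol apart, which counts as about the same. One caution: in a basis of this size each partner borrows the other's basis functions once the two are close, which lowers the complex and the transition state by a few kcal/mol against the separated molecules (basis-set superposition).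

Where does the step lead?

The step has a reaction energy of -27.5 kcal/mol at ωB97M-V/def2-TZVP//B3LYP-D3(BJ)/def2-SVP in the gas phase, in electronic energy, between the minima at the two ends of the path.

I also note a reaction energy of -27.0 kcal/mol at B3LYP-D3(BJ)/def2-SVP in the gas phase, in electronic energy, between the minima at the two ends of the path.

I also get a reaction energy of -32.4 kcal/mol at ωB97M-V/def2-TZVP//B3LYP-D3(BJ)/def2-SVP in the gas phase, in electronic energy, between the separate, relaxed molecules of the two sides.

The blind forecast of -24.0 kcal/mol for the reaction energy in electronic energy between the separate, relaxed molecules of the two sides at ωB97M-V/def2-TZVP//B3LYP-D3(BJ)/def2-SVP in the gas phase came out 8.4 kcal/mol too high.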